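`N#CC[N:9]=[N+:3]=[N-:4].N#C[CH:1]=[CH2:6]`

Five atoms, N9, N3, N4, C6 and C1, make up the ring in which the bonds change at the saddle point of the reaction `N#CC[N:9]=[N+:3]=[N-:4].N#C[CH:1]=[CH2:6]>>N#CC[N:9]1[N:3]=[N:4][CH2:6][C@H:1]1C#N`. The left side holds two molecules. The azide `N#CC[N:9]=[N+:3]=[N-:4]` is azidoacetonitrile, with a chain of three nitrogen atoms, N9, N3 and N4, in which N3 carries the formal positive charge and N4 the formal negative charge. The alkene `[CH2:6]=[CH:1]C#N` is acrylonitrile, whose carbon-carbon double bond joins C1 to C6. The right side holds one molecule, `N#CCN1N=NC[C@H]1C#N`. The step drawn here, read from left to right, is a 1,3-dipolar cycloaddition of an azide to an alkene.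

Two bonds form in this step, N9-C1 and N4-C6. Each joins an end of the nitrogen chain to an end of the alkene double bond. N9-N3, drawn as a double bond in the azide, drops to a single bond. C1-C6 also drops to a single bond. N3-N4 is drawn as a double bond on both sides of the arrow. The product is drawn with no formal charges. It contains a five-membered ring of three nitrogen atoms and two carbon atoms, in the sequence N9, N3, N4, C6, C1.

The groups at the reacting atoms stay in place throughout the drawn change. N9 carries a cyanomethyl group, a methylene carbon that bears a cyano group. N3 and N4 carry no substituent. C1 bears a cyano group and one hydrogen, while C6 is a methylene end with two hydrogens. The new bond N9-C1 therefore links the two reacting atoms that carry groups, and the new bond N4-C6 links two reacting atoms that carry none. In the product, the cyanomethyl group on N9 and the cyano group on C1 stand on neighbouring ring atoms. N9 now has three neighbours: N3, C1 and the methylene carbon. C1 has four different neighbours, namely N9, C6, the cyano carbon and hydrogen. It is a stereocentre, drawn with one configuration. Both cyano groups are drawn unchanged on the two sides of the arrow.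

Energies are electronic, at B3LYP-D3(BJ)/def2-SVP in the gas phase, counted from the complex of the two partners; how far a bond has come means the share made of its change in Wiberg bond order between the path's two ends. 21.2 kcal/mol up to the saddle point, -16.0 kcal/mol from end to end of the path. At the saddle point N9-C1 measures 2.17 Å (bond order 0.31) and N4-C6 measures 2.01 Å (bond order 0.44). On the mean the two forming bonds have come 38% of their way at the saddle point; the 434 steps of its class computed alike show a median of 35%, eight of ten between 26% and 39%: this step lies at the upper edge of that span, within a point of its end. Up to a reaction energy of -21.0 kcal/mol, their median, these steps make up the more downhill half, with saddle points at a median of 34%; the other half at 37%: in this class the bonds have come less far at the saddle points of the more downhill steps; this step is of the less downhill half. Three classes, computed alike and ordered by their median reaction energies, each with that median and, behind it, the median of how far the bonds have come at its saddle points: a Curtius rearrangement, 165 steps: -47.7 kcal/mol, 35%; this step's class, 434 steps: -21.0 kcal/mol, 35%; a [2+2] cycloreversion of a cyclobutanone to a ketene and an alkene, 32 steps: +22.7 kcal/mol, 52%. On a next step of this step's class allow for 9 points to either side of the class's median: eight of ten or more of its steps lie within that; less far the more downhill that next step is. At the more reliable ωB97M-V/def2-TZVP the median reaction energy for the Curtius rearrangement would be about -56 kcal/mol in place of -47.7 kcal/mol.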